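Which bonds have to be made and broken in `CO/[CH:4]=[CH:1]/[CH:2]=[CH2:3].C[C:7](c1ccco1)=[S:5]>>CO[C@@H:4]1[CH:1]=[CH:2][CH2:3][S:5][C@:7]1(C)c1ccco1`, and what stands on each side of the arrow?

As drawn, from left to right, this step is a hetero-Diels-Alder reaction of a diene with a thiocarbonyl compound.

Two bonds have to be made, C4-C7 and C3-S5, and no bond breaks outright; the other changes are changes of bond order. On the left stand two molecules. The diene is an open chain of four carbons, with the double bonds C2-C3 and C4-C1 joined by the single bond C1-C2. C3 is a methylene end, and the other end, C4, carries one hydrogen and a methoxy group attached through its oxygen. The partner is a thiocarbonyl compound with the double bond C7-S5; C7 also bears a methyl group and a furan ring, attached at the ring carbon next to the ring oxygen. On the right stands one molecule, built on a six-membered ring that holds one sulfur atom. C7-S5 drops to a single bond, C4-C1 drops to a single bond, C2-C3 drops to a single bond, and C1-C2 rises to a double bond, the one double bond of the new ring. C4 and C7 are drawn with a defined configuration.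

Electronic energies in the gas phase are used throughout; both levels are run on one set of geometries, from B3LYP-D3(BJ)/def2-SVP; reaction energies are differences between the separate, relaxed molecules of the two sides. For this step the calculation gives a reaction energy of -24.5 kcal/mol at B3LYP-D3(BJ)/def2-SVP and of -30.6 kcal/mol at ωB97M-V/def2-TZVP: the reaction energy shifts by -6.1 kcal/mol. In this class, with 160 steps counted, the median shift is -3.8 kcal/mol, with eight of ten between -5.9 kcal/mol and -1.6 kcal/mol; this step is among those counted and lies under that span. Given a further step of the class, the reaction energy at ωB97M-V/def2-TZVP is estimated as the one at B3LYP-D3(BJ)/def2-SVP less 3.8 kcal/mol, with a margin of 2.2 kcal/mol, as far as that span reaches from the median; it is the shift's spread that the margin measures: how near either level comes to the true value is another matter; 2.2 kcal/mol of margin on a median of 3.8 kcal/mol is more than half: what carries to a further step is the direction of the shift more than its size. This step by the rule: -24.5 kcal/mol less 3.8 kcal/mol comes to -28.3 kcal/mol; at ωB97M-V/def2-TZVP the calculation gives -30.6 kcal/mol, 2.3 kcal/mol away, outside the margin; if the 3.8 kcal/mol is left out, the gap comes to 6.1 kcal/mol.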